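I need names before I can compare anything: partner A is `C[C:4](C)=[N+:6]([O-])[O-]`, which bears C4 and N6, and partner B is `[O:3]=[CH:2]CF`, which bears C2 and O3. Now the frontier orbitals. Partner A has the HOMO of partner A at -4.9 eV at B3LYP-D3(BJ)/ma-def2-SVP (with p functions on hydrogen) and the LUMO of partner A at 0.3 eV at B3LYP-D3(BJ)/ma-def2-SVP (with p functions on hydrogen). Partner B has the HOMO of partner B at -7.8 eV at B3LYP-D3(BJ)/ma-def2-SVP (with p functions on hydrogen) and the LUMO of partner B at -1.4 eV at B3LYP-D3(BJ)/ma-def2-SVP (with p functions on hydrogen). Which pairing do I take? Which way do electrons go? The gap from the HOMO of partner B to the LUMO of partner A at B3LYP-D3(BJ)/ma-def2-SVP (with p functions on hydrogen), 8.1 eV, is larger than the gap from the HOMO of partner A to the LUMO of partner B at B3LYP-D3(BJ)/ma-def2-SVP (with p functions on hydrogen), 3.5 eV. Which partner actually gives electrons is a question for the transition state, and I hold it open.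

Now I write out the step: `C[C:4](C)=[N+:6]([O-])[O-].FC[CH:2]=[O:3]>>C[C:4](C)([N+:6](=O)[O-])[C@@H:2](CF)[O-:3]`. As drawn, from left to right, this step is an addition of a nitronate to an aldehyde, the carbon-carbon step of the Henry reaction.

I read the left side. C4 bears two methyl groups and is double-bonded to N6. N6 carries a positive charge and two oxygens with negative charges. C2 bears a hydrogen, the fluoromethyl group and O3, and C2-O3 is a double bond. On the right, C4 and C2 are joined. One new bond: C4-C2 forms. Nothing breaks. C4-N6 drops to a single bond, and one of the bonds from N6 to oxygen rises to a double bond. C2-O3 drops to a single bond, and O3 ends with a negative charge.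

Three questions now. How far has the new bond come at the saddle point? Have the two old double bonds given up as much? What does it cost to bring the partners into shape?

I go to the saddle point. The bond orders are of Wiberg's kind, in the IAO basis and the charges are IAO charges, at B3LYP-D3(BJ)/ma-def2-SVP (with p functions on hydrogen). The forming bond has C4-C2 measuring 2.13 Å at the transition state and a bond order of 0.37 for C4-C2. C4-C2 stands at 43% of its change in bond order. The other two bonds have a bond order of 1.17 for C4-N6 and a bond order of 1.53 for C2-O3. The saddle point is central.

Now the electrons. Which partner gives them? Partner A has given up 0.42 e of charge at the transition state, and partner B has taken up 0.42 e of charge at the transition state.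

I turn to energies. Unless something else is named, an energy here is a free energy (harmonic, 1 atm) at ωB97M-V/def2-TZVP on geometries from B3LYP-D3(BJ)/ma-def2-SVP (with p functions on hydrogen) in a conductor-like polarizable continuum model of dimethyl sulfoxide and a barrier is counted from the complex of the two partners; the geometries were optimised in that medium too. What does the bending cost each partner? The electronic distortion energy of partner A at B3LYP-D3(BJ)/ma-def2-SVP (with p functions on hydrogen) in a conductor-like polarizable continuum model of dimethyl sulfoxide, 8.0 kcal/mol, is smaller than that of partner B, 13.9 kcal/mol. What comes back from the contact between them? The calculation gives an electronic interaction energy of -23.7 kcal/mol between the two distorted partners at the transition state at B3LYP-D3(BJ)/ma-def2-SVP (with p functions on hydrogen) in a conductor-like polarizable continuum model of dimethyl sulfoxide.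

How high is the step? It has a barrier of 8.8 kcal/mol in free energy (harmonic, 1 atm) above the complex of the two partners at ωB97M-V/def2-TZVP//B3LYP-D3(BJ)/ma-def2-SVP (with p functions on hydrogen) in a conductor-like polarizable continuum model of dimethyl sulfoxide. At the other end I see C4-C2 measuring 1.64 Å at the product end of the path. Where does the step end? It closes with a reaction energy of 2.0 kcal/mol in free energy (harmonic, 1 atm) between the minima at the two ends of the path at ωB97M-V/def2-TZVP//B3LYP-D3(BJ)/ma-def2-SVP (with p functions on hydrogen) in a conductor-like polarizable continuum model of dimethyl sulfoxide.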